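`CC[C:3](C)([O:9]C)[NH:4][CH3:7]`

The carbon C3 in `CC[C:3](C)([O:9]C)[NH:4][CH3:7]` bears four groups as drawn: a methyl group, an ethyl group, a methoxy group joined through O9, and a methylamino group joined through N4. This one saturated carbon thus holds both an oxygen and a nitrogen, and it carries no hydrogen of its own. N4 bears one hydrogen and the methyl carbon C7. O9 bears a methyl group besides C3. The drawing gives no configuration at C3, although its four groups are all different. The step as drawn is `CC[C:3](C)([O:9]C)[NH:4][CH3:7]>>C[O:9][CH3:7].[H]/[N:4]=[C:3](\C)CC`. Steps of two public data sets, computed anew, with the same pattern of forming, breaking and order-changing bonds between the same elements make up its class.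

One molecule gives two, and no other reagent is drawn. Reading the labels across the arrow, two bonds break and one forms. N4-C7 breaks, and the methyl carbon C7 is lost from the nitrogen. C3-O9 breaks, and the methoxy oxygen is lost from C3. The new bond is C7-O9, so the methyl group that stood on nitrogen ends up on oxygen. C3-N4 rises to a double bond. At the saddle point the reacting atoms C3, N4, C7 and O9 form a ring of four atoms. The methyl group on O9, the methyl and ethyl groups on C3 and the hydrogen on N4 stand outside that ring, and none of their bonds is on the list of changes.

One product is dimethyl ether, `C[O:9][CH3:7]`, whose oxygen O9 now bears C7 as its second methyl group. The other is the imine of butanone, `[H]/[N:4]=[C:3](\C)CC`, in which C3 now has its double bond to N4.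

Electronic energies in the gas phase, barriers from the minimum at the reactant end of the path; both levels on geometries from B3LYP-D3(BJ)/def2-SVP. This step's barrier reads 90.2 kcal/mol at B3LYP/def2-SVP and 90.1 kcal/mol at B3LYP-D3(BJ)/def2-SVP, a move by -0.1 kcal/mol. Of its class 143 steps are computed alike: for them that move has a median of -0.3 kcal/mol, and eight of ten lie between -1.0 kcal/mol and +0.3 kcal/mol: this step lies inside that span. Between B3LYP/def2-SVP and B3LYP-D3(BJ)/def2-SVP the class's median move is small, -0.3 kcal/mol: on a next step of this class computed alike it is the allowance that counts: 0.7 kcal/mol around the barrier at B3LYP/def2-SVP with the median added, as in eight of ten or more of these steps. For this step too the sum came within the allowance: 89.9 kcal/mol, 0.2 kcal/mol from its barrier at B3LYP-D3(BJ)/def2-SVP; without the median added the miss is 0.1 kcal/mol; this step is one of the 143 steps counted.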